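`CNC(=O)[c:10]1[n:11][n:9][cH:6][n:5][n:3]1.CO[C:7]#[CH:1]`

Two bonds have to be made, C10-C7 and C6-C1, and none has to be broken, in `CNC(=O)[c:10]1[n:11][n:9][cH:6][n:5][n:3]1.CO[C:7]#[CH:1]>>CNC(=O)[C@:10]12[N:11]=[N:9][C@H:6]([N:5]=[N:3]1)[CH:1]=[C:7]2OC`. As drawn, from left to right, this step is a Diels-Alder reaction of an azine with an alkyne. The azine is `CNC(=O)[c:10]1[n:11][n:9][cH:6][n:5][n:3]1`, a six-membered ring of four nitrogen atoms and two carbon atoms, in which the nitrogen pairs N3, N5 and N11, N9 link C10 to C6. C10 carries a carboxamide group whose nitrogen bears a methyl group, and C6 carries a hydrogen. The alkyne is `[CH:1]#[C:7]OC`: C7 carries a methoxy group through its oxygen, and C1 carries a hydrogen. Within the azine ring, C10-N3, C10-N11, N5-C6 and N9-C6 each drop to a single bond, while N3-N5 and N11-N9 each rise to a double bond. C7-C1, a triple bond in the alkyne, is a double bond in the product, `CNC(=O)[C@:10]12[N:3]=[N:5][C@H:6]([CH:1]=[C:7]1OC)[N:9]=[N:11]2`. This product is a bicycle with C10 and C6 as bridgeheads, joined by three two-atom bridges, and each bridgehead now has four single bonds. Both barriers are electronic energies in the gas phase, counted from the separated molecules, on geometries from B3LYP-D3(BJ)/def2-SVP. This step's barrier reads 13.2 kcal/mol at B3LYP/def2-SVP and 4.6 kcal/mol at B3LYP-D3(BJ)/def2-SVP, a move by -8.6 kcal/mol. The median move among 182 steps of its class computed alike is -9.1 kcal/mol; the middle eight tenths reach from -10.9 kcal/mol to -7.2 kcal/mol: this step lies inside that span. The class's median added to the barrier at B3LYP/def2-SVP estimates the barrier at B3LYP-D3(BJ)/def2-SVP for a next step computed alike, 1.9 kcal/mol being the allowance: of the steps counted, eight of ten or more bear that out. This step's own barriers, 13.2 kcal/mol at B3LYP/def2-SVP and 4.6 kcal/mol at B3LYP-D3(BJ)/def2-SVP, differ by 8.6 kcal/mol; the median puts the sum at 4.1 kcal/mol, a distance of 0.5 kcal/mol: within the allowance. This step does not belong to the 182 steps counted.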